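In `c1ccc([C:9]2=[CH:6]CC[CH:5]=[CH:7]2)cc1.N#C[C:4]#[CH:8]>>N#C[C:4]1=[CH:8][C@@H:5]2CC[C@H:6]1[C:9](c1ccccc1)=[CH:7]2`, the bonds to be made are C5-C8 and C6-C4. As drawn, from left to right, this step is a Diels-Alder reaction with an alkyne as the dienophile. The diene `[CH:5]1=[CH:7][C:9](c2ccccc2)=[CH:6]CC1` is a six-membered carbon ring in which C9-C6 and C5-C7 are double bonds, joined by the single bond C7-C9. Its termini are C5 and C6, each bearing one hydrogen, and two methylene groups complete the ring between them. A phenyl group stands on C9, an inner carbon of the diene, and C7, the other inner carbon, bears a hydrogen. The alkyne `[CH:8]#[C:4]C#N` has its triple bond between C8 and C4, with a cyano group on C4 and a hydrogen on C8. The pairing of the ends is fixed by the drawing: C5, the terminus bonded to C7, joins C8, the carbon bearing hydrogen, and C6, the terminus bonded to the phenyl-bearing C9, joins C4, the carbon bearing the cyano group. At the saddle point, the reacting atoms form a ring of six atoms. C5-C7 drops to a single bond, and so does C9-C6. C7-C9 rises to a double bond, and C8-C4 drops to a double bond. The product `N#C[C:4]1=[CH:8][C@H:5]2[CH:7]=[C:9](c3ccccc3)[C@@H:6]1CC2` is bicyclic: C5 and C6 are now bridgeheads, each bearing one hydrogen and linked by three bridges of two atoms. Electronic energies in the gas phase, barriers from the separated molecules; both levels on geometries from B3LYP-D3(BJ)/def2-SVP. At B3LYP-D3(BJ)/def2-SVP this step's barrier is 11.4 kcal/mol, at B3LYP-D3(BJ)/def2-TZVP 14.1 kcal/mol: a move by +2.7 kcal/mol. In its class 377 steps are computed alike, median move +2.9 kcal/mol; eight of ten of those steps lie between +2.1 kcal/mol and +4.0 kcal/mol: this step lies inside that span. For a next step computed alike, put the B3LYP-D3(BJ)/def2-TZVP barrier at the B3LYP-D3(BJ)/def2-SVP barrier plus the class's median, allowance 1.1 kcal/mol: eight of ten or more of the steps counted came within the allowance. This step's own barriers, 11.4 kcal/mol at B3LYP-D3(BJ)/def2-SVP and 14.1 kcal/mol at B3LYP-D3(BJ)/def2-TZVP, differ by 2.7 kcal/mol; the sum with the median is 14.3 kcal/mol, 0.2 kcal/mol the distance left: within the allowance. This step is itself among the 377 steps counted.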